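On seeing the structures, the forecaster thought of two groups trading places across one bond that would be neither made nor broken. The reactant is `[H]/N=[CH:1]\[N:4](O)[CH2:5][C:9](C)=O` and the product is `[H]/N=[CH:1]\[CH2:5][N:4](O)[C:9](C)=O`. Read off the drawings, N4 and C5 are bonded on both sides. In the reactant N4 bears the imine carbon C1 and a hydroxyl group, and C5 bears the ketone carbon C9. In the product C1 sits on C5 and C9 sits on N4. So C5-C1 forms, N4-C9 forms, C5-C9 breaks and N4-C1 breaks, and the four reacting atoms make a ring of four at the saddle point.

The forecaster pictured both migrating carbons bridging over the bond between N4 and C5 in one transition state. It reasoned that each migrating carbon would have to take on an extra neighbour, and that this should cost a good deal of energy. Two things were expected to ease the cost. The forecaster argued that the carbonyl group on C9 could interact with the lone pair on N4 as the new bond to nitrogen develops, and that the imine double bond at C1 could likewise take up electron density from C5. The forecaster judged the product to be the more stable side, and it reasoned that this should bring the barrier down from what an even exchange would demand. For the geometry, the forecaster expected both new bonds to be long and only partly made. It thought that the bond from N4 to C9 would be the shorter of the two because nitrogen should bond to a carbonyl carbon more readily. With forming and breaking bonds all partly developed, the forecaster concluded that the transition state would be central.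

Now to what the calculation gives, geometry before energy. The four distances at the saddle point come out as 2.40 Å for C5-C1 and 1.52 Å for N4-C9 and 2.38 Å for C5-C9 and 1.51 Å for N4-C1 at the transition state. A word on the bookkeeping of bonding is needed here: the charges are IAO charges and the bond orders are of Wiberg's kind, in the IAO basis, at B3LYP-D3(BJ)/def2-SVP on the data set's geometries. For the two new bonds, the bond order of C5-C1 at the transition state, 0.14, is smaller than that of N4-C9, 0.83. For the two old ones, the bond order of C5-C9 at the transition state, 0.18, is smaller than that of N4-C1, 0.85. On how far the new bonds have come: C5-C1 has made 13% of its change in bond order at the transition state, and N4-C9 has made 70% of its change in bond order. On the old ones: C5-C9 has made 82% of its change in bond order, and N4-C1 has made 25% of its change in bond order. The methylene carbon stands out in the charges, which show C5 with a charge of -0.56 e and C9 with a charge of 0.41 e. Over the whole set of bonds, on average the four forming and breaking bonds stand at 48% of their change in bond order.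

The question of height comes next, and it needs its convention: what follows is electronic energy at B3LYP-D3/TZVP in the gas phase wherever nothing else is named, with each barrier counted from the reactant as the data set optimised it on its own. The RGD1 data set gives the energies, at B3LYP-D3/TZVP; ours, on the set's geometries, are the bond orders and charges, at B3LYP-D3(BJ)/def2-SVP; the set assigned the saddle point to this reaction with a trained classifier, and it reports no path followed from it at a DFT level. For the forward direction the calculation gives a barrier of 78.4 kcal/mol in electronic energy at B3LYP-D3/TZVP in the gas phase (above the reactant as the data set optimised it on its own). Between the two sides it gives a -5.1 kcal/mol reaction energy in electronic energy at B3LYP-D3/TZVP in the gas phase (between the molecules of the two sides, each as the data set optimised it on its own). For the way back it gives a reverse barrier of 83.5 kcal/mol in electronic energy at B3LYP-D3/TZVP in the gas phase (above the product as the data set optimised it on its own).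

That leaves the verdicts, item by item. On the height: the blind forecast of 48.0 kcal/mol for the barrier in electronic energy at B3LYP-D3/TZVP in the gas phase (above the reactant as the data set optimised it on its own) came out 30.4 kcal/mol too low. On the carbon-carbon distance: the blind forecast of 2.15 Å for C5-C1 at the transition state came out 0.25 Å too short. On the distance from nitrogen to the ketone carbon: the forecast of 2.05 Å for N4-C9 came out 0.53 Å too long. On the look of the saddle point: the blind forecast that the transition state would be central holds: this is a central transition state.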